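Look at what sits on the reacting atoms in `CC(C)(C)[C@H:1]([O:2][CH:7]=[CH2:6])[CH:4]=[CH2:3]>>CC(C)(C)/[CH:1]=[CH:4]\[CH2:3][CH2:6][CH:7]=[O:2]`. C1 is the stereocentre: it carries a hydrogen, a tert-butyl group, the ether oxygen O2 and C4, the inner carbon of a vinyl group. O2 links C1 to a second vinyl group through C7, so the reactant is an ether with a vinyl group on one side of the oxygen and an allylic carbon on the other.

What do you find when you walk along the chain? C6, C7, O2, C1, C4, C3: six atoms in a row with a double bond at each end. C6 and C3 are both methylene ends, and C7 and C4 each carry one hydrogen. The tert-butyl group stands on C1, next to O2 and C4, and none of its own bonds changes.

Are any atoms gained or lost? None: reactant and product are isomers. So which bonds must change? C6-C3 forms, joining the two methylene ends. O2-C1 breaks, in the same step. C7-O2 rises to a double bond and C6-C7 drops to a single bond, which turns the vinyl ether end into an aldehyde with C7 as its carbonyl carbon. C1-C4 rises to a double bond and C4-C3 drops to a single bond. The count of double bonds stays at two: the reactant has two carbon-carbon double bonds, the product one carbon-carbon and one carbon-oxygen double bond. In the product C1 is no longer a stereocentre: it is a carbon of the Z double bond, still bearing the tert-butyl group, and C3 and C6 are the two methylene groups between that double bond and the aldehyde carbon C7. This is a Claisen rearrangement, and at the saddle point the reacting atoms form a ring of six atoms in a boat shape.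

No structure was relaxed in a solvent: each number there rests on single points at the gas-phase geometries and is set against the gas phase; energies are electronic, at B3LYP-D3(BJ)/def2-SVP, the barrier counted from the minimum at the reactant end of the path; 0.5 kcal/mol or less counts as about the same. The calculation finds a barrier of 32.9 kcal/mol in the gas phase for this rearrangement. The conductor-like model lowers the barrier by 0.6 kcal/mol in acetonitrile and lowers it by 0.3 kcal/mol in toluene: the second counts as about the same as in the gas phase. SMD lowers the barrier by 0.6 kcal/mol in acetonitrile and lowers it by 0.5 kcal/mol in toluene: the second counts as about the same as in the gas phase. The conductor-like model and SMD lie within 0.5 kcal/mol of each other in the barrier, for each solvent. Charges are IAO charges. The labelled atoms are the six atoms of the chain as drawn, C1, O2, C3, C4, C6 and C7, where C6-C3 forms, O2-C1 breaks, C7-O2 and C1-C4 rise to double bonds, and C6-C7 and C4-C3 drop to single bonds. The labelled atoms bear about as much charge, whatever its sign, at the transition state as at the reactant end of the path. Take 100 steps computed alike whose labelled atoms bear about as much charge, signs aside, at the transition state: acetonitrile in the conductor-like model lowers the barrier in 51 of them, leaves it about the same in 33 and raises it in 16; this step is among the 51 with the lower barrier; in SMD acetonitrile lowers this step's barrier.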